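Start with me at the reactant end of the path, with the ring still closed. The step as drawn is `C[C@@:8]1(Oc2ccccc2)[CH:5]=[CH:6][O:9]1>>C/[C:8](Oc1ccccc1)=[CH:5]\[CH:6]=[O:9]`. Take the left side. The reactant holds a four-membered ring. Its atoms are C8, C5, C6 and O9. C8 carries a methyl group and a phenoxy group, and a single bond joins it to O9. So C8 has four neighbours: the methyl carbon, the phenoxy oxygen, C5 and O9. C5 and C6 share a double bond, and a single bond joins C6 to O9. O9 is therefore bonded to two ring atoms, C8 and C6. Now take the right side. You see an open chain. It runs from C8 through C5 to C6 and ends at O9. O9 is now bonded to C6 alone. The methyl group and the phenoxy group still stand on C8, and C5 and C6 each keep their hydrogen. The benzene ring of the phenoxy group is the same on both sides. Compare the two sides and you can name each change. O9-C8 breaks. O9-C6 rises to a double bond. C5-C8 rises to a double bond. C6-C5 drops to a single bond. Keep those four bonds in mind; O9-C8 is the one we will watch.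

The step drawn here, read from left to right, is a four-electron ring opening of a 2H-oxete.

Two conventions come next, so that you can read what follows. For the energies, barriers are counted from the minimum at the reactant end of the path; unless something else is named they are given in electronic energy, in the gas phase, at B3LYP-D3(BJ)/def2-SVP. For the bonds, bond orders are Wiberg bond orders in the IAO basis and charges are IAO charges.

Now walk the path, with your eye on O9-C8, the bond that breaks. At 4% of the stretch of the path in which the bonds change the electronic energy at B3LYP-D3(BJ)/def2-SVP in the gas phase is 2.5 kcal/mol above the minimum at the reactant end of the path, with O9-C8 at 1.59 Å (bond order 0.77). At which place on the path is O9-C8 half changed? O9-C8 is half changed at 52% of the stretch of the path in which the bonds change.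

Where does the transition state lie? The transition state comes at 62% of that stretch. What do you find at O9-C8 there? At 62% of the stretch of the path in which the bonds change the electronic energy at B3LYP-D3(BJ)/def2-SVP in the gas phase is 11.1 kcal/mol above the minimum at the reactant end of the path, with O9-C8 at 2.07 Å (bond order 0.37). Judged by the bonds, is that early or late? Judged by how far the bond changes have come, the transition state is late. How high is the climb? The calculation gives the path a barrier of 11.1 kcal/mol in electronic energy above the minimum at the reactant end of the path at B3LYP-D3(BJ)/def2-SVP in the gas phase. Beside it the calculation places a barrier of 14.7 kcal/mol in electronic energy above the minimum at the reactant end of the path at ωB97M-V/def2-TZVP//B3LYP-D3(BJ)/def2-SVP in the gas phase. In how many stages do the bonds change? Along the path the bonds change in one stage.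

Go on along the path and look at O9-C8 once more. At 75% of the stretch of the path in which the bonds change the electronic energy at B3LYP-D3(BJ)/def2-SVP in the gas phase is 10.2 kcal/mol above the minimum at the reactant end of the path, with O9-C8 at 2.17 Å (bond order 0.26). The point at 75% of that stretch is not the path's end: its energy stands 40.0 kcal/mol above the minimum at the product end of the path. For the step as drawn, the calculation finds a reaction energy of -29.8 kcal/mol in electronic energy between the minima at the two ends of the path at B3LYP-D3(BJ)/def2-SVP in the gas phase.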